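Notes to self, reading the drawing of `C[C:2](=O)[O:8]/[C:3](C)=[CH:4]\[C:9](c1cccc([N+](=O)[O-])c1)=[O:1]` from the reacting atoms outward. C2 is the carbonyl carbon of an acetyl group, with its methyl group on one side and O8 on the other. O8 links that acetyl group to C3, an alkene carbon that also carries a methyl group. C3 is double-bonded to C4, which bears one hydrogen. C4 is joined to C9, the carbonyl carbon of an aryl ketone, and O1 is the ketone oxygen. The aryl group on C9 is a phenyl ring with a nitro group meta to the ring carbon attached to C9. Across the double bond, the drawing puts O8 and C9 cis. So the reactant has two oxygens to keep apart: O8, an ester oxygen between C2 and C3, and O1, a carbonyl oxygen bonded to C9 alone.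

The acetyl group moves from O8 to O1: O1-C2 forms and O8-C2 breaks. The bonds along the chain of O1, C9, C4, C3 and O8 change with it: O1-C9 drops to a single bond, C9-C4 rises to a double bond, C4-C3 drops to a single bond, and C3-O8 rises to a double bond.

The product is `C[C:2](=O)[O:1]/[C:9](c1cccc([N+](=O)[O-])c1)=[CH:4]\[C:3](C)=[O:8]`, again an acetate and a ketone, with the two ends swapped. O1 is now the ester oxygen, between C2 and C9. C9 is an alkene carbon carrying O1 and the nitrophenyl ring. C4 keeps its hydrogen. C3 is now the carbonyl carbon of a methyl ketone, with O8 as its oxygen and its methyl group still in place. Across the double bond, O1 and C3 are cis.

As drawn, this reaction is a 1,5-shift of an acyl group between the two oxygens of an enol ester of a 1,3-dicarbonyl compound; a card of that class is counted over 35 such reactions that we have computed ourselves, each with a path that joins its two ends; all of them start from an enol formate, acetate or other ester formed at the acetyl group of a 1,3-diketone, or an enol acetate formed at the formyl group of a 3-oxoaldehyde, and have 14 to 23 non-hydrogen atoms in all; this reaction, of which the same holds, is not among them. The level is ωB97M-V/def2-TZVP//B3LYP-D3(BJ)/def2-SVP in the gas phase, the energies are electronic, and a barrier counts from the minimum at the reactant end of the path. From 12.4 kcal/mol to 16.6 kcal/mol run the middle eight tenths of the card's barriers; their median, 14.5 kcal/mol, is what the card estimates for this reaction. How far such an estimate carries, the members show: left out in turn and given the median of the others, they are missed by 1.1 kcal/mol on the mean; for 77% of them the estimate lies within two kcal/mol. This reaction's calculated barrier is 14.1 kcal/mol. That lies inside the span of the card's middle eight tenths. The estimate came out 0.4 kcal/mol too high, a miss smaller than the card's mean error of 1.1 kcal/mol. At the saddle point, O1-C2: between 1.67 Å and 1.78 Å in eight of ten of the card's reactions, 1.75 Å in their median, which is the estimate, 1.75 Å in the calculation, 0.00 Å apart; O8-C2: between 1.68 Å and 1.80 Å in eight of ten of the card's reactions, 1.76 Å in their median, which is the estimate, 1.76 Å in the calculation, 0.00 Å apart. By how far its bonds have changed, this is a central transition state.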